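A: The forecaster saw the two drawn structures, the list of bonds that change, the level and the medium. It saw no energy, no length and no bond order. The step is `C/[CH:5]=[C:7](\N)[C@@H:1](C)[CH:2]=O>>C[C@H:5]([CH:2]=O)/[C:7](N)=[CH:1]/C`.

B: What can anyone read off the drawing?

A: The formyl carbon C2 is bonded to C1 in the reactant and to C5 in the product. C1-C2 breaks and C2-C5 forms. C7-C5 drops to a single bond, and C1-C7 rises to a double bond. C7 carries the amino group, and C1 and C5 each carry a methyl group. The four reacting atoms C1, C2, C5 and C7 make a ring of four at the saddle point.

B: How did the forecaster place the transition state?

A: The forecaster reasoned that reactant and product share one bonding pattern, with the same kinds of substituent on the two carbons that exchange the formyl group. It expected a nearly degenerate step and a central transition state.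

B: And the two partial bonds?

A: The forecaster pictured C2 as a bridging carbon in a four-centred arrangement. It expected both partial bonds to be stretched beyond a normal carbon-carbon single bond, and it guessed equal lengths for them.

B: What went into its barrier?

A: The forecaster thought that the amino group on C7 and the polarised formyl group would give a push-pull polarisation that eases the four-membered arrangement. It also argued that a shift of carbon over so short a unit should remain poorly matched in its orbitals, so that the barrier would stay well above an easy one.

B: Now the calculation. Geometry before energy, please.

A: The saddle point has C2-C5 at 1.81 Å and C1-C2 at 1.81 Å at the transition state.

B: What do bond order and charge mean here?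

A: For these quantities, the charges are IAO charges and the bond orders are of Wiberg's kind, in the IAO basis, at B3LYP-D3(BJ)/def2-SVP on the data set's geometries. The calculation gives a C2-C5 bond order of 0.61 at the transition state and a C1-C2 bond order of 0.61. The two bonds to C7 come with a C1-C7 bond order of 1.14 and a C7-C5 bond order of 1.14. On the mean progress of the two: on average the two forming and breaking bonds stand at 50% of their change in bond order.

B: How is the charge spread over the ring?

A: The calculation puts a charge of 0.22 e on C2, beside a charge of -0.21 e on C1 and a charge of -0.21 e on C5.

B: Then the energies. Under which convention?

A: For all of them, the level is B3LYP-D3/TZVP in the gas phase and the energies are given in electronic energy, unless something else is named; a barrier is counted from the reactant as the data set optimised it on its own. The energies are the RGD1 data set's own, at B3LYP-D3/TZVP; the set assigned the saddle point to this reaction with a trained classifier and reports no path followed from it at a DFT level; bond orders and charges are ours, at B3LYP-D3(BJ)/def2-SVP on the data set's geometries. The calculation gives a barrier of 46.9 kcal/mol in electronic energy at B3LYP-D3/TZVP in the gas phase (above the reactant as the data set optimised it on its own).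

B: And the two sides against each other?

A: The calculation gives a reaction energy of 0.0 kcal/mol in electronic energy at B3LYP-D3/TZVP in the gas phase (between the molecules of the two sides, each as the data set optimised it on its own). For the way back it gives a reverse barrier of 46.9 kcal/mol in electronic energy at B3LYP-D3/TZVP in the gas phase (above the product as the data set optimised it on its own).

B: Take the guesses one at a time. The position of the transition state?

A: On that, the blind forecast that the transition state would be central holds: the transition state is central.

B: The forming bond?

A: Here the blind forecast of 2.15 Å for C2-C5 at the transition state came out 0.34 Å too long.

B: The breaking bond?

A: Likewise, the forecast of 2.15 Å for C1-C2 came out 0.34 Å too long.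

B: And the height?

A: On the barrier, the blind forecast of 32.0 kcal/mol for the barrier in electronic energy at B3LYP-D3/TZVP in the gas phase (above the reactant as the data set optimised it on its own) came out 14.9 kcal/mol too low.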